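Start with the drawing, `C[N:5](C)[C:7](=[O:2])[C:8](C)(C)[C:9]#N>>C[C:8](C)=[C:7]=[O:2].C[N:5](C)[C:9]#N`, and read off which groups sit where. On the left, N5 carries two methyl groups and is bonded to the carbonyl carbon C7, which holds O2, so you are looking at a dimethylamide group. Next to C7 stands C8, which bears two further methyl groups and a cyano group, and C9 is the carbon of that cyano group. Now read across the arrow. N5-C9 forms, C8-C9 breaks and N5-C7 breaks, while C8-C7 rises to a double bond. The dimethylamino group thus ends up on C9, and the rest of the molecule leaves with C7 and O2 on C8. At the transition state four of the five labelled atoms form a ring: N5, C7, C8 and C9, with O2 outside it.

What would you make of this from the structures alone? The forecaster reasoned that a ring of four atoms would give poor orbital overlap for the exchange. It thought the amide nitrogen would be a weak nucleophile because its lone pair would be delocalized into the carbonyl. The forecaster expected the nitrile carbon to be only moderately electrophilic. It concluded that no strong interaction would lower the barrier, and that the barrier would be high.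

And the sequence of the bonds? The forecaster argued that conjugation with O2 would strengthen N5-C7. It pictured C8-C9 as an ordinary single bond that would loosen first. It expected N5-C7 to let go later, once the cumulene at C7 and O2 could form.

How far along the path should the top lie? The forecaster assumed that the products would be no more stable than the reactant. It reasoned that the ring would have to be organized before either breaking bond was lost, and that the transition state would therefore be late. It expected a single passage in one stage, with no intermediate.

Now leave the drawing and follow the atoms along the path. Unless something else is named, an energy here is an electronic energy at B3LYP-D3(BJ)/def2-SVP in the gas phase, and a barrier is counted from the minimum at the reactant end of the path. By bond order is meant the Wiberg bond order in the IAO basis. Begin with the gap between N5 and C9 and with the two bonds that must break. At 1% of the stretch of the path in which the bonds change the electronic energy at B3LYP-D3(BJ)/def2-SVP in the gas phase is 22.6 kcal/mol above the minimum at the reactant end of the path, with N5-C9 at 2.51 Å (bond order 0.02), C8-C9 at 1.48 Å (1.01), N5-C7 at 1.40 Å (1.08).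

Now move up to the top of the climb. Where does it lie? The transition state comes at 62% of the stretch of the path in which the bonds change. What do the same three bonds show there? At 62% of the stretch of the path in which the bonds change the electronic energy at B3LYP-D3(BJ)/def2-SVP in the gas phase is 81.1 kcal/mol above the minimum at the reactant end of the path, with N5-C9 at 1.47 Å (bond order 0.87), C8-C9 at 2.05 Å (0.36), N5-C7 at 1.68 Å (0.65).

How high is that top? The calculation gives a barrier in electronic energy above the minimum at the reactant end of the path at B3LYP-D3(BJ)/def2-SVP in the gas phase that comes to 81.1 kcal/mol. Right beside it stands a barrier in electronic energy above the minimum at the reactant end of the path at ωB97M-V/def2-TZVP//B3LYP-D3(BJ)/def2-SVP in the gas phase that comes to 84.5 kcal/mol. As for that height, the blind forecast of 60.0 kcal/mol for the barrier in electronic energy above the minimum at the reactant end of the path at B3LYP-D3(BJ)/def2-SVP in the gas phase lies 21.1 kcal/mol under the calculated value. The blind forecast that the transition state would be late holds: judged by how far the bond changes have come, the transition state is late. Over the whole passage, the forecast that the path would run in one stage holds: the path runs in one stage.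

Do the three bonds change together or one after the other? N5-C9 is half changed at 47% of the stretch of the path in which the bonds change, C8-C9 is half changed at 55% of that stretch, and N5-C7 is half changed at 64% of that stretch. The blind forecast that C8-C9 would change before N5-C7 along the path has the numbers leaning its way: they put C8-C9 ahead, though not by enough on every measure for a firm call.

Now go over the top and look at the same three bonds once again. At 75% of the stretch of the path in which the bonds change the electronic energy at B3LYP-D3(BJ)/def2-SVP in the gas phase is 77.2 kcal/mol above the minimum at the reactant end of the path, with N5-C9 at 1.40 Å (bond order 1.00), C8-C9 at 2.31 Å (0.14), N5-C7 at 1.85 Å (0.43). At 75% of that stretch the path is not yet at its end: the energy there lies 40.1 kcal/mol above the minimum at the product end of the path. The step comes with a reaction energy in electronic energy between the minima at the two ends of the path at B3LYP-D3(BJ)/def2-SVP in the gas phase that comes to 37.1 kcal/mol.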